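Two bonds have to be made and two broken in `C[CH2:7][OH:6].C[C:9](COC(F)(F)F)=[O:4]>>C[CH:7]=[O:6].C[C@@H:9](COC(F)(F)F)[OH:4]`: H7-C9 and H6-O4 form, H7-C7 and O6-H6 break. As drawn, from left to right, this step is an uncatalysed transfer of two hydrogens from an alcohol to a carbonyl group. What has to be known first is where each atom goes. The alcohol `C[CH2:7][OH:6]` gives up H7 from C7 and H6 from O6 and ends as `C[CH:7]=[O:6]`. The partner `C[C:9](=[O:4])COC(F)(F)F` takes the former H7 on C9 and the former H6 on O4 and ends as `C[C@H:9]([OH:4])COC(F)(F)F`. H7 passes from carbon to carbon, H6 from oxygen to oxygen. C7-O6 rises to a double bond. C9-O4 drops to a single bond. C9 carries a methyl group and a methylene group that bears the trifluoromethoxy group.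

The drawings carry no energy, and a careful reader has three questions to put to the calculation. How high is the barrier? How far does that number differ from level to level? And does the reaction energy keep one sign at every level? The saddle point and the minima on both sides were optimised once, at B3LYP-D3(BJ)/def2-SVP, and every other level is a single point on those structures. As for the energies, unless something else is named, an energy here is an electronic energy at B3LYP-D3(BJ)/def2-SVP in the gas phase and a barrier is counted from the separated molecules.

Ask each single-point level in turn what it does to the barrier, before any barrier is named. Going from B3LYP-D3(BJ)/def2-SVP to B3LYP/6-31G(d)//B3LYP-D3(BJ)/def2-SVP, in electronic energy in the gas phase, raises the barrier, counted from the separated molecules, by 8.6 kcal/mol. The next two levels use one functional with two basis sets. Going from B3LYP-D3(BJ)/def2-SVP to M06-2X/6-311+G(d,p)//B3LYP-D3(BJ)/def2-SVP, in electronic energy in the gas phase, raises the barrier, counted from the separated molecules, by 7.4 kcal/mol. For the second of this pair, going from B3LYP-D3(BJ)/def2-SVP to M06-2X/def2-TZVP//B3LYP-D3(BJ)/def2-SVP, in electronic energy in the gas phase, raises the barrier, counted from the separated molecules, by 7.2 kcal/mol. The remaining two levels use two further functionals, each with its own basis set. Going from B3LYP-D3(BJ)/def2-SVP to ωB97M-V/def2-TZVP//B3LYP-D3(BJ)/def2-SVP, in electronic energy in the gas phase, raises the barrier, counted from the separated molecules, by 8.4 kcal/mol. For the other one, going from B3LYP-D3(BJ)/def2-SVP to ωB97X-D/def2-SVP//B3LYP-D3(BJ)/def2-SVP, in electronic energy in the gas phase, raises the barrier, counted from the separated molecules, by 3.5 kcal/mol.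

With the shifts in hand, what are the barriers themselves? Level after level on the same structures (the saddle point and the minima on both sides, from B3LYP-D3(BJ)/def2-SVP), the barrier in electronic energy above the separated molecules in the gas phase reads 19.5 kcal/mol at B3LYP-D3(BJ)/def2-SVP, 28.1 kcal/mol at B3LYP/6-31G(d), 26.9 kcal/mol at M06-2X/6-311+G(d,p), 26.7 kcal/mol at M06-2X/def2-TZVP, 27.9 kcal/mol at ωB97M-V/def2-TZVP and 23.0 kcal/mol at ωB97X-D/def2-SVP.

There remains the question of the sign. The calculation arrives at a reaction energy that comes to -0.4 kcal/mol between the separate, relaxed molecules of the two sides, in electronic energy at B3LYP-D3(BJ)/def2-SVP in the gas phase. The single points, in the same order as before, bring a reaction energy that comes to 0.3 kcal/mol between the separate, relaxed molecules of the two sides, in electronic energy at B3LYP/6-31G(d)//B3LYP-D3(BJ)/def2-SVP in the gas phase and a reaction energy that comes to -1.0 kcal/mol between the separate, relaxed molecules of the two sides, in electronic energy at M06-2X/6-311+G(d,p)//B3LYP-D3(BJ)/def2-SVP in the gas phase. Next come a reaction energy that comes to -0.7 kcal/mol between the separate, relaxed molecules of the two sides, in electronic energy at M06-2X/def2-TZVP//B3LYP-D3(BJ)/def2-SVP in the gas phase and a reaction energy that comes to -0.7 kcal/mol between the separate, relaxed molecules of the two sides, in electronic energy at ωB97M-V/def2-TZVP//B3LYP-D3(BJ)/def2-SVP in the gas phase. The remaining level gives a reaction energy that comes to -0.3 kcal/mol between the separate, relaxed molecules of the two sides, in electronic energy at ωB97X-D/def2-SVP//B3LYP-D3(BJ)/def2-SVP in the gas phase.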